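`C[CH2:2][C@@H:5](CCC#N)[N+:1](C)(C)[O-:6]>>C/[CH:2]=[CH:5]/CCC#N.C[N:1](C)[OH:6]`

`C[CH2:2][C@@H:5](CC(F)(F)F)[N+:1](C)(C)[O-:6]>>C/[CH:2]=[CH:5]/CC(F)(F)F.C[N:1](C)[OH:6]`

Each of the two reactions drawn here, read from left to right, is a Cope elimination.

The two structures differ at one place: the cyanomethyl member carries a cyanomethyl group where the trifluoromethyl member carries a trifluoromethyl group. In each, this group is attached to a methylene carbon, and that methylene carbon is bonded to C5. C5 is a reacting atom, the methylene carbon is its neighbour and takes part in no bond change, and the varied group lies one atom beyond that neighbour.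

Each reactant is a tertiary amine oxide. N1 holds the positive charge and bears two methyl groups, the negatively charged oxygen O6 and the carbon C5. C5 also bears an ethyl group, whose methylene carbon is C2, and C2 carries H2. In both reactions the H2-O6 bond forms, the H2-C2 bond breaks, the C5-N1 bond breaks, and C2-C5 rises to a double bond.

Each reaction gives two products. One is dimethylhydroxylamine, the same in both, with the former H2 on O6. The other is an alkene, drawn trans about the double bond between C2 and C5, with a methyl group on C2 and the chain with the varied group on C5.

For either member a barrier is the height above the reactant at its lowest located minimum; the energies at both levels rest on the geometries optimised at B3LYP-D3(BJ)/def2-SVP; electronic energy and the gas phase apply to every barrier here; which barrier is the lower is said only for gaps over 1.0 kcal/mol.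

At B3LYP/def2-SVP the barrier is 17.4 kcal/mol for the cyanomethyl member and 16.0 kcal/mol for the trifluoromethyl member: the trifluoromethyl member has the lower barrier, by 1.4 kcal/mol.

At B3LYP-D3(BJ)/def2-SVP the calculation gives 18.1 kcal/mol for the cyanomethyl member and 17.3 kcal/mol for the trifluoromethyl member; the gap, 0.8 kcal/mol, is too close to call.

The cyanomethyl member's barrier moves by +0.7 kcal/mol from B3LYP/def2-SVP to B3LYP-D3(BJ)/def2-SVP, the trifluoromethyl member's by +1.3 kcal/mol; with its sign, as the trifluoromethyl member's barrier less the cyanomethyl member's, the gap reads -1.4 kcal/mol and then -0.8 kcal/mol: a move of 0.6 kcal/mol.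

Over 65 counted pairs, made of 82 reactions of this class, the same change of level moves a barrier by 1.0 kcal/mol in the median and a pair's gap by 0.7 kcal/mol, sizes without sign; eight of ten gaps move by 1.8 kcal/mol or less; of the 49 pairs with a called gap at B3LYP/def2-SVP the order is the same at B3LYP-D3(BJ)/def2-SVP for 45, the other way round for none and too close to call for 4; this pair is among those counted.

For a further pair of this class, take the gap at B3LYP/def2-SVP as the estimate of the gap at B3LYP-D3(BJ)/def2-SVP, usually to within 1.8 kcal/mol; a single barrier moves further, though by less than twice as much: 1.0 kcal/mol in the median against 0.7 kcal/mol; how true either level is lies outside these numbers.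

This pair's gap moves by 0.6 kcal/mol, within the allowance of 1.8 kcal/mol; the pair's order, called at B3LYP/def2-SVP, comes too close to call at B3LYP-D3(BJ)/def2-SVP.

How often such an estimate holds was counted on some computed cases of the class; for further cases it may hold less often.

B3LYP-D3(BJ)/def2-SVP puts the barriers too low: on the same geometries ωB97M-V/def2-TZVP gives 28.1 kcal/mol for the cyanomethyl member and 26.7 kcal/mol for the trifluoromethyl member.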